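Which bonds change in the step `C#[C:7][CH2:8][NH:3][C:2](=O)OO>>[NH:3]=[CH2:8].C#[C:7][C:2](=O)OO`, and how far and which way is its barrier corrected? On or next to the reacting atoms stand these groups: C7 is the inner carbon of a terminal alkyne, C8 is a methylene carbon with that alkyne on one side and nitrogen on the other, N3 bears one hydrogen, and C2 is a carbonyl carbon that also bears a hydroperoxy group. The bonds that change in this step: a carbon-carbon bond forms, a carbon-carbon bond breaks, a carbon-nitrogen bond breaks and a carbon-nitrogen single bond becomes a double bond; the members of its class, steps that start from one molecule, drawn from two public data sets and recomputed here, share this pattern. The sorting looks at the changing bonds and at which of them share an atom, at nothing beyond in the molecule; the members hold up to 10 non-hydrogen atoms. The reactant `C#[C:7][CH2:8][NH:3][C:2](=O)OO` is one open chain: the alkyne, then C8, N3 and C2, and at its other end the two oxygens of the hydroperoxy group. N3 is bonded to C8 and to C2, and C8 is bonded to C7; C2 and C7 share no bond in the reactant. The step breaks two bonds, C8-C7 and N3-C2, and forms one, C2-C7. At the saddle point the reacting atoms C2, C7, C8 and N3 form a ring of four atoms. The new bond C2-C7 places the alkyne directly on the carbonyl carbon, and this product is `C#CC(=O)OO`, a peroxy acid of the alkyne. C8-N3 rises to a double bond, and this product is `[CH2:8]=[NH:3]`, methanimine, in which C8 bears two hydrogens and N3 one. Both barriers count from the minimum at the reactant end of the path, at B3LYP-D3(BJ)/def2-SVP, with geometries and harmonic frequencies of that level, as an ideal gas at 298.15 K and 1 atm; in this class one molecule passes through the saddle point. Three terms lead from the electronic barrier to the free energy of activation: zero-point energy, thermal enthalpy, and minus the temperature times the entropy, each as a change. In electronic energy the barrier is 96.8 kcal/mol, in free energy 94.0 kcal/mol: this step's correction comes to -2.8 kcal/mol. In the 151 steps counted for this class the median correction is -3.0 kcal/mol, four in five from -4.1 kcal/mol to -1.5 kcal/mol; this step's correction lies inside that range. For a further step of the class: its electronic barrier less 3.0 kcal/mol, margin 1.5 kcal/mol: enough in at least four of five counted steps. What the median correction gives here, 93.8 kcal/mol, misses the computed 94.0 kcal/mol by 0.2 kcal/mol: inside the margin.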